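A: Look at `C[C:2](=O)[CH2:7][NH:9][N:6]=[O:4]`. The methylene carbon C7 has the acetyl carbonyl carbon C2 on one side and the amino nitrogen N9 on the other. N9 carries the nitroso group, N6 doubly bonded to O4.

B: And the product?

A: It is `C[C:2](=O)[O:4][N:6]1[NH:9][CH2:7]1`. The bond C7-C2 breaks. The bond C2-O4 forms, so the acetyl group ends up on oxygen. The bond C7-N6 forms, so C7, N6 and N9 make a three-membered ring in the drawn product. N6-O4 drops to a single bond.

B: Which atoms make up the reacting ring at the saddle point?

A: C7, C2, O4 and N6, a ring of four atoms.

B: What would one say from the structures alone?

A: The forecaster reasoned that the carbon-carbon bond to be broken is strong and unactivated. It reasoned that the small ring with two adjacent nitrogens and the weak nitrogen-oxygen linkage would make the change costly overall, so the transition state should be late. The forecaster expected C7-C2 to loosen while the acetyl carbon leans toward O4, since N9 could support the departing methylene end. The closure C7-N6 should then come only once the carbon-carbon bond is largely gone. The forecaster concluded that acyl transfer and ring closure would be separated, so that the path should show two stages. It also expected a very high barrier.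

B: Conventions, then the path.

A: For the energies, unless something else is named, an energy here is an electronic energy at B3LYP-D3(BJ)/def2-SVP in the gas phase, and a barrier is counted from the minimum at the reactant end of the path. For the bonds, bond orders are Wiberg bond orders in the IAO basis.

B: Where do the three bonds stand at the start of the stretch?

A: Look at C7 between its old partner and its new one: 1% into the stretch of the path in which the bonds change, the electronic energy at B3LYP-D3(BJ)/def2-SVP in the gas phase stands at 46.8 kcal/mol above the minimum at the reactant end of the path; C7-N6 is 2.09 Å long (bond order 0.05), C2-O4 is 2.31 Å long (0.04), C7-C2 is 1.73 Å long (0.86).

B: Next I want the same three distances near the top of the profile.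

A: There, 49% into that stretch the energy stands at 97.3 kcal/mol; C7-N6 is 1.78 Å long (bond order 0.43), C2-O4 is 1.94 Å long (0.26), C7-C2 is 2.12 Å long (0.39).

B: Where does the saddle point itself lie?

A: In the calculation, the transition state comes at 53% of the stretch of the path in which the bonds change. The blind forecast that the transition state would be late does not hold: judged by how far the bond changes have come, the transition state is central.

B: How do the two new bonds compare there?

A: At the transition state, C2-O4 is less advanced than C7-N6. Likewise, at the transition state, C7-C2 is further along than C2-O4.

B: Now the sequence of C7-C2 and C7-N6.

A: The blind forecast that C7-C2 would change before C7-N6 along the path has the numbers leaning for it: the bond orders put C7-C2 ahead, though the lead is not wide enough on every measure for a firm call.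

B: And the profile as a whole?

A: As to its shape, the forecast that the path would run in two stages does not hold: the path runs in one stage.

B: How high is the top?

A: The path's own summit amounts to a 98.1 kcal/mol barrier in electronic energy above the minimum at the reactant end of the path at B3LYP-D3(BJ)/def2-SVP in the gas phase. A single-point energy on the same geometries yields a 95.7 kcal/mol barrier in electronic energy above the minimum at the reactant end of the path at ωB97M-V/def2-TZVP//B3LYP-D3(BJ)/def2-SVP in the gas phase.

B: That leaves the height.

A: On that, the blind forecast of 58.0 kcal/mol for the barrier in electronic energy above the minimum at the reactant end of the path at B3LYP-D3(BJ)/def2-SVP in the gas phase came out 40.1 kcal/mol too low.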